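`C[C:2]1=[N+:1]([O-:5])CCC1.C/[CH:4]=[CH:7]/C=O`

Notes to self on this one. Start with what is drawn. On the nitrone, C2 carries a methyl group and is double-bonded to N1. N1 carries the formal plus charge and also O5, which carries the formal minus charge. The nitrone's ring has five members, closed by three methylene groups. On the alkene, C4 carries a methyl group and C7 a formyl group, and the double bond is drawn trans.

Here is the reaction as drawn: `C[C:2]1=[N+:1]([O-:5])CCC1.C/[CH:4]=[CH:7]/C=O>>C[C@@:2]12CCC[N:1]1[O:5][C@H:4](C)[C@H:7]2C=O`.

The step drawn here, read from left to right, is a 1,3-dipolar cycloaddition of a nitrone to an alkene.

Reading the two sides against each other, C2-C7 forms, joining the carbon with the methyl group on the nitrone to the carbon with the formyl group. O5-C4 forms, joining the nitrone oxygen to the alkene carbon with the other methyl group. C2-N1 drops to a single bond, and C7-C4 drops to a single bond. In the drawn product, N1, O5, C4, C7 and C2 make up a new ring, and it shares C2-N1 with the old one.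

The path taken here runs through the exo, s-trans transition state, with the formyl group on C7 as the reference group for exo.

Conventions come next. For these notes, what follows is electronic energy at B3LYP-D3(BJ)/def2-SVP in the gas phase, with each barrier counted from the complex of the two partners, wherever nothing else is named. Also, the bond orders are of Wiberg's kind, in the IAO basis.

Now along the path, keeping an eye on C2-C7 and O5-C4: at 24% of the stretch of the path in which the bonds change, the electronic energy at B3LYP-D3(BJ)/def2-SVP in the gas phase is 10.7 kcal/mol above the complex of the two partners, with C2-C7 at 2.62 Å (bond order 0.08), O5-C4 at 2.21 Å (0.19).

Where does the transition state lie for the pair C2-C7 and O5-C4? The transition state is reached at 55% of the stretch of the path in which the bonds change.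

How high does it stand? The climb to it comes out as a barrier of 17.7 kcal/mol at B3LYP-D3(BJ)/def2-SVP in the gas phase, in electronic energy, above the complex of the two partners. Beside it stands a barrier of 18.2 kcal/mol at ωB97M-V/def2-TZVP//B3LYP-D3(BJ)/def2-SVP in the gas phase, in electronic energy, above the complex of the two partners.

Taken as a pair, how far have C2-C7 and O5-C4 come in bond order at the transition state? At the transition state the two forming bonds stand, on average, at 45% of their change in bond order; under 40% counts as early and over 60% as late, so it is central; the per cent of the stretch measures something else, the place on the way.

Along the path the bonds change in one stage.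

Same two bonds once more, C2-C7 and O5-C4: at 100% of the stretch of the path in which the bonds change, the electronic energy at B3LYP-D3(BJ)/def2-SVP in the gas phase is 1.8 kcal/mol below the complex of the two partners, with C2-C7 at 1.70 Å (bond order 0.85), O5-C4 at 1.48 Å (0.89).

From the point at 100% of that stretch the energy has 4.8 kcal/mol yet to fall to the minimum at the product end of the path. The step as a whole has a reaction energy of -6.6 kcal/mol at B3LYP-D3(BJ)/def2-SVP in the gas phase, in electronic energy, between the minima at the two ends of the path.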